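The question: which bonds have to be made and broken in `O=[C:2]1[CH2:8]/[C:5](=C/c2ccoc2)[O:7]1>>O=[C:2]=[O:7].C(c1ccoc1)=[C:5]=[CH2:8]`, and what does the calculation give for the barrier of this step?

As drawn, from left to right, this step is a loss of carbon dioxide from a 4-alkylidene beta-lactone to an allene.

Two bonds have to break, C8-C2 and O7-C5, and no bond forms between atoms that are apart in the reactant. These two bonds lie opposite each other in a four-membered ring made up of C2, C8, C5 and O7. C2 is the carbonyl carbon of the lactone: it carries the exocyclic oxygen and is bonded to C8 and O7. C8 is a methylene carbon. C5 carries an exocyclic double bond to a carbon that bears one hydrogen and a furan ring, attached through a beta carbon of that ring. In the products, C2-O7 rises to a double bond, and C2 now bears two double bonds to oxygen as carbon dioxide. C8-C5 also rises to a double bond, and C5 is now the central carbon of the allene, with C8 as its terminal methylene.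

Geometries from B3LYP-D3(BJ)/def2-SVP; on them electronic energies in the gas phase, barriers from the reactant at its lowest located minimum.

From B3LYP/def2-SVP to B3LYP-D3(BJ)/def2-SVP this step's barrier goes from 48.1 kcal/mol to 47.2 kcal/mol: by -0.9 kcal/mol.

Of its class 60 steps are computed alike: for them that move has a median of -0.8 kcal/mol, and eight of ten lie between -1.4 kcal/mol and -0.4 kcal/mol: this step lies inside that span.

For a next step of this class computed alike: add the class's median to the barrier at B3LYP/def2-SVP and allow for 0.6 kcal/mol: in eight of ten or more of these steps the sum lay that near the barrier at B3LYP-D3(BJ)/def2-SVP.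

With nothing added this step's barriers at B3LYP/def2-SVP and at B3LYP-D3(BJ)/def2-SVP lie 0.9 kcal/mol apart; with the median added the sum reads 47.3 kcal/mol and misses by 0.1 kcal/mol: within the allowance.

This step belongs to the 60 steps counted.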